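The same bonds, the same two benzene rings and the same amide arms stand on both sides of the step: `[cH:6]1[c:5]([c:7]([O:12]C)ccc1)-[c:1]1[c:2]([C:8]([NH:11]CC(OC)=O)=O)[cH:10]cc(C(=O)NC[C@H]2COc3ccccc3O2)[cH:4]1` The moving part is the bond C1-C5 between the rings, and the ring holding C5 swings against the ring holding C1. No bond forms or breaks: this is a biaryl-type turn through the plane. Next to the axis, C7 bears a methoxy group, C6 bears a hydrogen, C2 bears an acyl carbon and C4 bears a hydrogen. Behind energies and coordinates stands OrbMol v2, a neural network potential. Going through the plane brings C2 past C6 and C4 past C7. A second flat form, C2 beside C7, was left out. At C8, the amide runs through C8-N11 to a methylene and a methyl ester.

The forecaster read the drawing as a biaryl with an ortho group on each side of the axis and took this crossing for the favourable one, where the large groups never met. The main cost, in that thinking, was the amide against H6, which the amide could relieve by turning almost perpendicular to its ring while the rings splayed outward at the bond angles. The methoxy against H4 looked mild, since its methyl could point away and the oxygen was small. The lost comfort of the twist counted against the crossing too, partly offset by regained conjugation. The start probably enjoyed an extra stabiliser, with the hydrogen on N11 reaching toward O12 or the face of the neighbouring ring, a contact lost in the flat form unless the amide found the ester carbonyl instead. That loss went onto the barrier as a further, lesser cost. The forecaster pictured the start as clearly twisted yet short of perpendicular, with the amide bulk and the contact both favouring a wide angle.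

The calculation gives the path first. The twist about C1-C5 is about 65° before the turn, 1° at the saddle point and about 60° after the turn. The torsion angle C2-C1-C5-C7 is -179° in the transition state. Where C2 passes C6, C8···H6 closes to 2.08 Å at the saddle. At the saddle point, where C4 meets C7, H4···O12 is down to 1.94 Å. The angle C1-C5-C7 passes from 121° before the turn to 125° in the transition state and to 121° after the turn. C8-C2 turns as well on the way. The potential stands in for ωB97M-V/def2-TZVPD. The energies come from that same path. Gas-phase electronic energy is meant, measured from the first minimum, unless noted. The turn demands a barrier of 12.4 kcal/mol in electronic energy. The path started from a single starting conformer. Counted from the start, the final form is 1.9 kcal/mol higher in electronic energy. That leaves 10.5 kcal/mol in electronic energy for the reverse step. The same crossing carries a free energy barrier of 13.8 kcal/mol at 298 K (Grimme's treatment of low modes), and the free energy of the step at 298 K comes to 2.3 kcal/mol.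

Set against the forecast, for the barrier in electronic energy the guess came to 9.0 kcal/mol, 3.4 kcal/mol too low. The guess of 62° for the twist at the start was about 3° too narrow.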